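Two new carbon-carbon bonds have to be made in `C/[N+:7]([CH2-:1])=[CH:5]/C#N.NC(=O)[CH:2]=[CH2:3]>>C[N:7]1[CH2:1][CH2:3][C@H:2](C(N)=O)[C@H:5]1C#N`: C5-C2 forms, and C1-C3 forms. Nothing has to be broken outright in the structures as drawn: C2-C3 drops to a single bond, and the carbon-nitrogen double bond at C5 becomes a single bond as well. One partner, `[CH2-:1]/[N+:7](C)=[CH:5]\C#N`, is an azomethine ylide: N7 carries a methyl group and a formal positive charge, C1 is a methylene end with a formal negative charge, and C5 bears one hydrogen and the cyano group. The other partner, `[CH2:3]=[CH:2]C(N)=O`, is acrylamide: C3 is its terminal methylene carbon, and C2 carries the carboxamide group. The ylide offers its two carbon ends, C1 and C5, joined through N7, and the alkene offers its two carbons, so three atoms of one partner and two of the other close one ring. The drawing pairs these ends in one definite way: the methylene end C1 meets the terminal carbon C3, and the cyano-bearing C5 meets the amide-bearing C2. The product, `C[N:7]1[CH2:1][CH2:3][C@H:2](C(N)=O)[C@H:5]1C#N`, is a pyrrolidine, a five-membered ring that runs from N7 through C1, C3, C2 and C5 back to N7. N7 keeps its methyl group and is now a neutral amine nitrogen, and the formal charges of the ylide are gone. C2 and C5 are ring neighbours, and both are drawn as stereocentres. The cyano group and the carboxamide group pass through the reaction unchanged, and every atom of both partners ends up in the product. All of this belongs to one reaction step, and its saddle point has the endo shape, with the amide carbonyl group s-cis to the reacting C2-C3 double bond. How high is that saddle point? No structure was relaxed in a solvent: each number there rests on single points at the gas-phase geometries and is set against the gas phase; energies are electronic, at B3LYP-D3(BJ)/def2-SVP, the barrier counted from the complex of the two partners; 0.5 kcal/mol or less counts as about the same. For this step, the calculation gives a barrier of 3.3 kcal/mol in the gas phase. With the conductor-like model, acetonitrile raises the barrier by 0.4 kcal/mol; toluene raises it by 0.2 kcal/mol: both count as about the same as in the gas phase. With SMD, acetonitrile raises the barrier by 0.6 kcal/mol; toluene raises it by 0.3 kcal/mol: the second counts as about the same as in the gas phase. The conductor-like model and SMD lie within 0.5 kcal/mol of each other in the barrier, for each solvent. The charges are IAO charges. The labelled atoms are the ylide carbons C1 and C5, the nitrogen N7 between them, and the alkene carbons C2 and C3; at them C5-C2 forms, C1-C3 forms, and C2-C3 drops to a single bond. At the transition state the labelled atoms bear 0.14 e less charge, signs aside, than at the reactant end of the path. Take 100 steps computed alike whose labelled atoms bear over 0.10 e less charge, signs aside, at the transition state: acetonitrile in the conductor-like model lowers the barrier in 31 of them, leaves it about the same in 36 and raises it in 33; this step is among the 36 with about the same barrier; in SMD acetonitrile raises this step's barrier.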